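What happens to the barrier of this ring closure when the group beside the aldehyde changes?

Let us begin with the drawing, `O=C[C:8]([CH:4]=[CH2:7])=[CH2:2].Fc1ccc(C[CH:1]=[O:9])cc1>>O=C[C:8]1=[CH:4][CH2:7][C@@H:1](Cc2ccc(F)cc2)[O:9][CH2:2]1`. A formyl group sits on C8 of the diene `[CH2:7]=[CH:4][C:8](=[CH2:2])C=O`, right next to the reacting end C2, and the other reacting end, C7, carries hydrogens alone. In the aldehyde `[O:9]=[CH:1]Cc1ccc(F)cc1`, C1 is the carbonyl carbon and O9 its oxygen, and a methylene carbon joins C1 to the 4-fluorophenyl ring. Two bonds form, C7-C1 and C2-O9, to give `O=C[C:8]1=[CH:4][CH2:7][C@@H:1](Cc2ccc(F)cc2)[O:9][CH2:2]1`. As drawn, C1-O9, C2-C8 and C4-C7 drop to single bonds, and C4-C8 rises to a double bond. The reacting atoms make up a ring of six atoms in all four members.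

The diene stays the same, and what differs sits on the carbon next to C1. The fluoro member, `O=CCF`, carries a fluorine there. The other three carry an aryl ring there. In the 4-bromophenyl member, `O=CCc1ccc(Br)cc1`, and the 4-fluorophenyl member, one halogen stands on the ring opposite the methylene carbon. In the pentafluorophenyl member, `O=CCc1c(F)c(F)c(F)c(F)c1F`, fluorine occupies all five free ring positions.

The forecaster reasoned that the size of the group should count heavily. It reasoned that a large flat ring would lie over the diene and hold the partners together through dispersion. The forecaster expected that the pentafluorophenyl member would have the lowest barrier because its ring would stack best and activate C1. The forecaster expected that the 4-bromophenyl member would come next because its heavy halogen would add dispersion. It thought that the 4-fluorophenyl member would come third since its small halogen would add little. The forecaster judged that the fluoro member would sit highest because its tiny substituent would offer no dispersion and its pull beside the carbonyl would blunt the reach of O9 toward C2.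

Now we can turn to the numbers. Unless something else is named, barriers are counted from the separated molecules and given in electronic energy, in the gas phase, at ωB97M-V/def2-TZVP//B3LYP-D3(BJ)/def2-SVP. The blind forecast that the barriers would rise in the order the pentafluorophenyl member, the 4-bromophenyl member, the 4-fluorophenyl member and the fluoro member does not hold: in rising order of the barrier in electronic energy above the separated molecules at ωB97M-V/def2-TZVP//B3LYP-D3(BJ)/def2-SVP in the gas phase: the 4-bromophenyl member, 20.5 kcal/mol, and the 4-fluorophenyl member, 20.9 kcal/mol, and the fluoro member, 20.9 kcal/mol, about the same; the pentafluorophenyl member, 23.5 kcal/mol. Across the four members, the calculation finds a range of 3.0 kcal/mol between the lowest and the highest value of the barrier in electronic energy above the separated molecules at ωB97M-V/def2-TZVP//B3LYP-D3(BJ)/def2-SVP in the gas phase in the series.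

Let us take the other quantities one at a time, beginning with the reaction energies. Closing the ring comes with a reaction energy of -32.4 kcal/mol in electronic energy between the separate, relaxed molecules of the two sides at ωB97M-V/def2-TZVP//B3LYP-D3(BJ)/def2-SVP in the gas phase for the 4-fluorophenyl member. Next comes a reaction energy of -33.8 kcal/mol in electronic energy between the separate, relaxed molecules of the two sides at ωB97M-V/def2-TZVP//B3LYP-D3(BJ)/def2-SVP in the gas phase for the fluoro member. Then there is a reaction energy of -32.9 kcal/mol in electronic energy between the separate, relaxed molecules of the two sides at ωB97M-V/def2-TZVP//B3LYP-D3(BJ)/def2-SVP in the gas phase for the 4-bromophenyl member. Beside these stands a reaction energy of -32.7 kcal/mol in electronic energy between the separate, relaxed molecules of the two sides at ωB97M-V/def2-TZVP//B3LYP-D3(BJ)/def2-SVP in the gas phase for the pentafluorophenyl member.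

What about the distances at the saddle point? In rising order of the length of C7-C1 at the transition state: the fluoro member, 2.10 Å, and the 4-bromophenyl member, 2.11 Å, and the 4-fluorophenyl member, 2.11 Å, about the same; the pentafluorophenyl member, 2.17 Å. For C2-O9, the optimised structures have a C2-O9 distance of 1.96 Å at the transition state of the 4-fluorophenyl member and a C2-O9 distance of 1.99 Å at the transition state of the fluoro member. The same bond shows a C2-O9 distance of 1.97 Å at the transition state of the 4-bromophenyl member and a C2-O9 distance of 1.96 Å at the transition state of the pentafluorophenyl member.

Before we look at charges and at how far the bonds have come, one note on the measures: the charges are IAO charges and the bond orders are of Wiberg's kind, in the IAO basis, at B3LYP-D3(BJ)/def2-SVP. The oxygen O9 carries -0.43 e on O9 at the transition state of the 4-fluorophenyl member, -0.43 e on O9 at the transition state of the fluoro member and -0.43 e on O9 at the transition state of the 4-bromophenyl member. The remaining member has -0.41 e on O9 at the transition state of the pentafluorophenyl member.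

How far have the new bonds come at that point? The two forming bonds have made 41% of their change in bond order on average at the transition state of the 4-bromophenyl member, and the two forming bonds have made 41% of their change in bond order on average at the transition state of the 4-fluorophenyl member. For the other two, the two forming bonds have made 40% of their change in bond order on average at the transition state of the pentafluorophenyl member, and the two forming bonds have made 40% of their change in bond order on average at the transition state of the fluoro member. Placed along the path, the transition state of the 4-bromophenyl member is central, and the transition state of the 4-fluorophenyl member is central. In the same way, the transition state of the pentafluorophenyl member is early, and the transition state of the fluoro member is early.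

Finally, how evenly do the two bonds change? Here the calculation has a synchronicity of 0.97 at the transition state of the 4-fluorophenyl member and a synchronicity of 0.95 at the transition state of the fluoro member. Beside them stand a synchronicity of 0.97 at the transition state of the 4-bromophenyl member and a synchronicity of 0.99 at the transition state of the pentafluorophenyl member. At the transition state of the 4-bromophenyl member, C7-C1 and C2-O9 are about equally far along, and at the transition state of the 4-fluorophenyl member, C7-C1 and C2-O9 are about equally far along. C2-O9 and C7-C1 are about equally far along at the transition state of the pentafluorophenyl member.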